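Note to self, reading the drawing before anything else: `N#Cc1ccc([C:6]#[N+:2][N-:5][CH:1]=[CH2:8])cc1>>N#Cc1ccc([C:6]2=[N:2][N:5]=[CH:1][CH2:8]2)cc1`. On the left, C6 carries a phenyl ring with a cyano group para to it, and N5 carries the vinyl group, with C1 as its inner carbon, bearing one hydrogen, and C8 as the terminal methylene. The step drawn here, read from left to right, is a 1,5-electrocyclisation of an N-vinyl nitrile imine.

The reactant is an open chain. C6 is triple-bonded to N2, N2 carries the formal plus charge, and its neighbour N5 carries the formal minus charge; the molecule as a whole is neutral. The product has no formal charges at all. It is a five-membered ring holding two adjacent nitrogens, with the cyano-substituted phenyl ring as its one substituent.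

One bond is new: C6-C8, which closes the ring. No bond breaks as drawn. C6-N2, triple on the left, is a double bond on the right. N5-C1, single on the left, rises to a double bond. C1-C8 drops to a single bond. C6 now has three neighbours: the phenyl ring, N2 and C8. C8 is the one saturated carbon of the ring, a methylene between C6 and C1.

Electronic energies in the gas phase are used throughout; the geometries come from B3LYP-D3(BJ)/def2-SVP and stay the same at both levels; by reaction energy is meant the difference between the reactant and the product, each at its lowest located minimum. The reaction energy of this step is -35.7 kcal/mol at B3LYP/def2-SVP, -37.8 kcal/mol at B3LYP-D3(BJ)/def2-SVP: the reaction energy shifts by -2.1 kcal/mol. In this class, with 133 steps counted, shifts run from -2.1 kcal/mol to -0.7 kcal/mol in eight cases of ten, with a median of -1.5 kcal/mol; this step, one of those counted, lies at the lower end of that span. As to a further step of the class, take 1.5 kcal/mol off the value at B3LYP/def2-SVP, and the result estimates its reaction energy at B3LYP-D3(BJ)/def2-SVP; the margin is 0.8 kcal/mol, as far as that span reaches from the median; that margin is on the change of level alone. For this step the rule yields -35.7 kcal/mol less 1.5 kcal/mol, that is -37.2 kcal/mol; at B3LYP-D3(BJ)/def2-SVP the calculation gives -37.8 kcal/mol, 0.6 kcal/mol away, inside the margin. On the same geometries the more reliable ωB97M-V/def2-TZVP gives this step a reaction energy of -50.6 kcal/mol.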